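`COC(OC)[C@:4]1(C)[CH2:8][N:5]1[N:9]=O`

The reactant is a three-membered ring of C4, C8 and N5. C4 carries a methyl group and a dimethoxymethyl group, C8 is a methylene end, and N5 carries the nitroso group through N9. The step is drawn as `COC(OC)[C@:4]1(C)[CH2:8][N:5]1[N:9]=O>>COC(OC)[C:4](C)=[CH2:8].O=[N+:9]=[N-:5]`. The step drawn here, read from left to right, is a cheletropic loss of nitrous oxide from an N-nitrosoaziridine. Both ring bonds to N5, C4-N5 and C8-N5, break. C4-C8 rises to a double bond, and N5-N9 gains double-bond character as N5, N9 and the oxygen leave as a separate molecule. How high is the saddle point on the way there? Is that height one number, or does it move with the kind of energy and with the level of theory? And where does the step end in energy?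

What follows is electronic energy at ωB97M-V/def2-TZVP on geometries from B3LYP-D3(BJ)/def2-SVP in the gas phase wherever nothing else is named, with each barrier counted from the reactant at its lowest located minimum. On this footing the step faces a barrier in electronic energy above the reactant at its lowest located minimum at ωB97M-V/def2-TZVP//B3LYP-D3(BJ)/def2-SVP in the gas phase that comes to 26.2 kcal/mol. The bare electronic energy is the starting point for the other kinds of energy. With zero-point energy included, the step shows a barrier in electronic energy with zero-point energy above the reactant at its lowest located minimum at ωB97M-V/def2-TZVP//B3LYP-D3(BJ)/def2-SVP in the gas phase that comes to 24.2 kcal/mol. Next comes a barrier in enthalpy above the reactant at its lowest located minimum at ωB97M-V/def2-TZVP//B3LYP-D3(BJ)/def2-SVP in the gas phase that comes to 24.3 kcal/mol. The step then has a barrier in free energy (harmonic, 1 atm) above the reactant at its lowest located minimum at ωB97M-V/def2-TZVP//B3LYP-D3(BJ)/def2-SVP in the gas phase that comes to 23.4 kcal/mol. The treatment of low modes after Grimme places the entropy of each vibration between that of a harmonic oscillator and that of a free rotor, the closer to the rotor the softer the vibration, while zero-point energy and enthalpy stay harmonic. Treated this way, the saddle point carries a barrier in free energy (low modes after Grimme, 1 atm) above the reactant at its lowest located minimum at ωB97M-V/def2-TZVP//B3LYP-D3(BJ)/def2-SVP in the gas phase that comes to 23.7 kcal/mol. The standard state comes in last, with a barrier in free energy (harmonic, 1 M) above the reactant at its lowest located minimum at ωB97M-V/def2-TZVP//B3LYP-D3(BJ)/def2-SVP in the gas phase that comes to 23.4 kcal/mol and then a barrier in free energy (low modes after Grimme, 1 M) above the reactant at its lowest located minimum at ωB97M-V/def2-TZVP//B3LYP-D3(BJ)/def2-SVP in the gas phase that comes to 23.7 kcal/mol.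

The level of theory is the remaining variable. Keeping the structures of the saddle point and of the minima on both sides as B3LYP-D3(BJ)/def2-SVP gave them, the barrier in electronic energy above the reactant at its lowest located minimum in the gas phase is 23.8 kcal/mol at B3LYP-D3(BJ)/def2-SVP, 19.6 kcal/mol at B3LYP-D3(BJ)/def2-TZVP, 30.5 kcal/mol at ωB97X-D/def2-SVP, 26.0 kcal/mol at ωB97X-D/def2-TZVP and 26.2 kcal/mol at ωB97M-V/def2-TZVP. Three comparisons start from the level that supplied the geometries. In the first, going from B3LYP-D3(BJ)/def2-SVP to B3LYP-D3(BJ)/def2-TZVP//B3LYP-D3(BJ)/def2-SVP, in electronic energy in the gas phase, lowers the barrier, counted from the reactant at its lowest located minimum, by 4.2 kcal/mol. In the second, going from B3LYP-D3(BJ)/def2-SVP to ωB97X-D/def2-SVP//B3LYP-D3(BJ)/def2-SVP, in electronic energy in the gas phase, raises the barrier, counted from the reactant at its lowest located minimum, by 6.7 kcal/mol. In the third, going from B3LYP-D3(BJ)/def2-SVP to ωB97X-D/def2-TZVP//B3LYP-D3(BJ)/def2-SVP, in electronic energy in the gas phase, raises the barrier, counted from the reactant at its lowest located minimum, by 2.2 kcal/mol.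

The step ends with a reaction energy in electronic energy between the minima at the two ends of the path at B3LYP-D3(BJ)/def2-SVP in the gas phase that comes to -26.7 kcal/mol. It also ends with a reaction energy in electronic energy between the minima at the two ends of the path at ωB97M-V/def2-TZVP//B3LYP-D3(BJ)/def2-SVP in the gas phase that comes to -23.8 kcal/mol.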